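In `C[Se][C@H]1C[C@H:8]2[C:9](=O)[O:7][C@@H:2]1[CH:4]=[CH:6]2>>O=[C:9]=[O:7].C[Se][C@H]1C[CH:8]=[CH:6][CH:4]=[CH:2]1`, the bonds that have to be broken are C8-C9 and C2-O7. As drawn, from left to right, this step is a retro-Diels-Alder loss of carbon dioxide from the bicyclic adduct of a 2-pyrone and an alkene. The reactant `C[Se][C@H]1C[C@@H:8]2[CH:6]=[CH:4][C@H:2]1[O:7][C:9]2=O` is a bicyclic lactone in which C8 and C2 are the two bridgeheads, each bearing one hydrogen, and three bridges join them. One bridge is the ester unit, with the carbonyl carbon C9 bonded to C8 and the ring oxygen O7 bonded to C2. Another is a carbon-carbon double bond between C4 and C6, with C6 bonded to C8 and C4 bonded to C2. The remaining bridge has two saturated carbons: a methylene group on C8 and, on C2, a ring carbon carrying the methylselanyl group. The ester bridge departs as carbon dioxide, in which O7-C9 rises to a double bond. In the six-membered ring left behind, C8-C6 and C4-C2 each rise to a double bond, and C6-C4 drops to a single bond. C8 and C2 are now alkene carbons of a conjugated diene, each bearing one hydrogen. The geometries come from B3LYP-D3(BJ)/def2-SVP; the barriers, electronic energies in the gas phase, count from the reactant at its lowest located minimum. This step's barrier is 33.2 kcal/mol at B3LYP-D3(BJ)/def2-SVP and 30.8 kcal/mol at B3LYP-D3(BJ)/def2-TZVP: it moves by -2.4 kcal/mol. Its class, 244 steps computed alike, has a median of -2.4 kcal/mol for that change, with eight of ten from -3.0 kcal/mol to -1.9 kcal/mol: this step lies inside that span. What carries over to a next step computed alike is the barrier at B3LYP-D3(BJ)/def2-SVP plus the class's median, with an allowance of 0.6 kcal/mol, as an estimate of the barrier at B3LYP-D3(BJ)/def2-TZVP: in the class itself that held for eight of ten or more of the steps. Two distances for this step: 2.4 kcal/mol between its barriers at B3LYP-D3(BJ)/def2-SVP and at B3LYP-D3(BJ)/def2-TZVP as they stand, 0.0 kcal/mol once the median is added (30.8 kcal/mol): the latter is within the allowance. This step belongs to the 244 steps counted. On the same geometries the more reliable ωB97M-V/def2-TZVP gives this step a barrier of 40.4 kcal/mol.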